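`Cl[C:8]#[N+:9][O-:5].CO[C:3]1=[CH:2]C(=O)CCC1`

Look at the ring in which everything happens, and trace it with me. Its members are C8, N9 and O5 from one molecule and C2 and C3 from the other, so the reacting atoms form a ring of five atoms. The three-atom partner is `Cl[C:8]#[N+:9][O-:5]`. In it C8 carries a chlorine atom and is drawn with a triple bond to N9, N9 bears a formal positive charge, and O5 bears a formal negative charge. The other partner is `CO[C:3]1=[CH:2]C(=O)CCC1`, a six-membered carbon ring with a ketone group. Its ring double bond runs from C3, which carries the methoxy group, to C2, which carries a hydrogen atom and sits next to the ketone carbon.

What has to happen to reach the product `CO[C@@:3]12CCCC(=O)[C@@H:2]1[O:5][N:9]=[C:8]2Cl`? Two bonds form. C8-C3 forms, and O5-C2 forms. Inside the three-atom partner C8-N9 drops to a double bond. In the other partner C3-C2 drops to a single bond. The product then has a new five-membered ring joined to the old six-membered ring along C3 and C2, and the chlorine atom still stands on C8.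

Now you can put the open questions. How high is the barrier? Where on the path does the transition state lie? How do the two new bonds stand at the reactant end of the stretch in which the bonds change, and how at its product end? And does the path pass through one stage or through several?

You need two conventions for what comes next. For the energies, the level is B3LYP-D3(BJ)/def2-SVP in the gas phase and the energies are given in electronic energy, unless something else is named; a barrier is counted from the complex of the two partners. For the bonds, bond orders are Wiberg bond orders in the IAO basis.

Start at the reactant end and look at the two gaps that have to close, one at the carbon end of the three-atom partner and one at its oxygen end. The calculation finds that at 4% of the stretch of the path in which the bonds change the electronic energy at B3LYP-D3(BJ)/def2-SVP in the gas phase is 10.5 kcal/mol above the complex of the two partners, with C8-C3 at 2.50 Å (bond order 0.07), O5-C2 at 2.57 Å (0.05).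

What is the shape of the path from here? In the calculation the path runs in one stage. Where is its top? Along this stretch, the transition state lies at 32% of the stretch of the path in which the bonds change. And how does that place compare with the bond changes themselves? Here judged by how far the bond changes have come, the transition state is early. The height of the top comes out as a barrier of 16.3 kcal/mol in electronic energy above the complex of the two partners at B3LYP-D3(BJ)/def2-SVP in the gas phase. On the same geometries, the second method puts the top at a barrier of 20.0 kcal/mol in electronic energy above the complex of the two partners at ωB97M-V/def2-TZVP//B3LYP-D3(BJ)/def2-SVP in the gas phase.

You asked about the two new bonds, so take each by itself. For the carbon-carbon bond, C8-C3 reaches half of its change at 44% of the stretch of the path in which the bonds change. For the carbon-oxygen bond, O5-C2 reaches half of its change at 55% of that stretch.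

Now go to the product end and look again at the same two contacts, this time as ring bonds of the new five-membered ring. There, at 100% of the stretch of the path in which the bonds change the electronic energy at B3LYP-D3(BJ)/def2-SVP in the gas phase is 22.9 kcal/mol below the complex of the two partners, with C8-C3 at 1.56 Å (bond order 0.92), O5-C2 at 1.61 Å (0.84).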